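Take the reactant as drawn, `CCC[C:7](=[CH2:1])[CH2:6][O:2][C:4](OC)=[CH2:8]`, and start with what sits on the atoms that react. C7 carries the propyl group and has a double bond to the methylene end C1. C7 is also bonded to C6, a methylene group attached to the oxygen O2. O2 is bonded to C4, and C4 bears the methoxy group and a double bond to the methylene end C8. Read along that chain and you count six atoms: C1, C7, C6, O2, C4, C8.

What has to change? Written in one line, the reaction is `CCC[C:7](=[CH2:1])[CH2:6][O:2][C:4](OC)=[CH2:8]>>CCC[C:7]([CH2:1][CH2:8][C:4](OC)=[O:2])=[CH2:6]`. You can read the bonds straight off it. C8-C1 forms and O2-C6 breaks. C4-O2 rises to a double bond, and so does C6-C7. C8-C4 drops to a single bond, and so does C7-C1.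

So where is the fork? Both paths make and break the very same bonds, and in each the reacting atoms form a ring of six atoms. They differ by name: one path goes through a chair transition state, the other through a boat transition state.

What would you guess from the structures alone? The forecaster reasoned that the propyl group on C7 would point outward from the ring in both shapes. It thought that the methoxy group on C4 would do likewise. The forecaster judged that neither group would tip the balance between the two shapes. The forecaster argued that the boat would suffer from eclipsing across the ring and from an unfavourable contact between termini that are not bonding. The forecaster expected that the chair path would have the lower barrier. It guessed a definite size for the gap between the two.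

What follows is electronic energy at ωB97M-V/def2-TZVP on geometries from B3LYP-D3(BJ)/def2-SVP in the gas phase wherever nothing else is named, with each barrier counted from the reactant at its lowest located minimum. On the two barriers, the blind forecast that the chair path would have the lower barrier holds: the barrier in electronic energy above the reactant at its lowest located minimum at ωB97M-V/def2-TZVP//B3LYP-D3(BJ)/def2-SVP in the gas phase on the chair path, 25.5 kcal/mol, is lower than that on the boat path, 28.8 kcal/mol. The blind forecast of 4.0 kcal/mol for the gap by which the chair path would lie below the other, both barriers taken in electronic energy above the reactant at its lowest located minimum at ωB97M-V/def2-TZVP//B3LYP-D3(BJ)/def2-SVP in the gas phase, came out 0.7 kcal/mol too large, which counts as a hit.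

Where does that leave the two paths? The chair path is favoured over the boat path, of the paths computed, and the barrier in electronic energy above the reactant at its lowest located minimum at ωB97M-V/def2-TZVP//B3LYP-D3(BJ)/def2-SVP in the gas phase of the boat path lies 3.3 kcal/mol above that of the chair path.

Both paths run from one reactant to one product, `C=C(CCC)CCC(=O)OC`. For the overall change, the reaction energy in electronic energy between the separate, relaxed molecules of the two sides at ωB97M-V/def2-TZVP//B3LYP-D3(BJ)/def2-SVP in the gas phase on the chair path, -37.2 kcal/mol, and that on the boat path, -37.2 kcal/mol, are about the same. There is a second pair of barriers to look at as well: the barrier in electronic energy above the reactant at its lowest located minimum at B3LYP-D3(BJ)/def2-SVP in the gas phase on the boat path, 23.3 kcal/mol, is higher than that on the chair path, 21.0 kcal/mol.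

Now walk up to each transition state. The bond orders are of Wiberg's kind, in the IAO basis and the charges are IAO charges, at B3LYP-D3(BJ)/def2-SVP. What do the breaking and the forming bond look like there? In the optimised structures you find C8-C1 at 2.46 Å and O2-C6 at 1.86 Å at the chair transition state, and beside it C8-C1 at 2.57 Å and O2-C6 at 1.88 Å at the boat transition state. How far has each bond come? O2-C6 is further along than C8-C1 at the chair transition state, and at the boat transition state, O2-C6 is further along than C8-C1. Where do you place these structures along the path? The transition state is early in both paths.

What do the two structures share? The two paths are about the same in the O2-C6 distance, the charge on C8, the charge on O2, the charge on C6 and the charge on C1, all at the transition state. And where do they part? C8-C1 at the boat transition state, 2.57 Å, is longer than that bond at the chair transition state, 2.46 Å.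

Does the C8-C1 distance at the transition state go along with the barrier here?

In this pair the lower barrier in electronic energy above the reactant at its lowest located minimum at ωB97M-V/def2-TZVP//B3LYP-D3(BJ)/def2-SVP in the gas phase goes with the shorter C8-C1 distance at the transition state.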